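In `C[c:11]1[n:9][n:10][cH:4][n:5][n:1]1.O=[N+]([O-])[CH:8]=[CH2:6]>>C[C@:11]12[N:9]=[N:10][C@H:4]([N:5]=[N:1]1)[CH2:6][C@@H:8]2[N+](=O)[O-]`, the ring on the left carries a methyl group on C11 and a hydrogen on C4. Each of these two carbons has two nitrogen neighbours: N1 and N9 on C11, N5 and N10 on C4. In the alkene, the nitro group stands on C8, and C6 is a methylene end.

As drawn, from left to right, this step is a Diels-Alder reaction of an azine with an alkene.

What has to change in the drawn bonds? C11-C8 and C4-C6 are the two new bonds, so the carbon with the methyl group meets the carbon with the nitro group, and the carbon with the hydrogen meets the methylene end. C8-C6 drops to a single bond. C11-N1, C11-N9, N5-C4 and N10-C4 each drop to a single bond. N1-N5 and N9-N10 each rise to a double bond.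

Where do the geometries come from? The saddle point and the minima on both sides were optimised at B3LYP-D3(BJ)/def2-SVP, in the gas phase. Each further level named below is a single point on those geometries.

How high is the barrier of this step, level by level? The level is B3LYP-D3(BJ)/def2-SVP in the gas phase and the energies are given in electronic energy, unless something else is named; a barrier is counted from the separated molecules. On the optimised structures, the step has a barrier of 10.6 kcal/mol in electronic energy above the separated molecules at B3LYP-D3(BJ)/def2-SVP in the gas phase. The first of the single points gives a barrier of 19.6 kcal/mol in electronic energy above the separated molecules at B3LYP/6-31G(d)//B3LYP-D3(BJ)/def2-SVP in the gas phase. The second gives a barrier of 10.0 kcal/mol in electronic energy above the separated molecules at B3LYP-D3(BJ)/6-31G(d)//B3LYP-D3(BJ)/def2-SVP in the gas phase.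

And what of the whole step, from the separated molecules to the product? The calculation arrives at a reaction energy in electronic energy between the separate, relaxed molecules of the two sides at B3LYP-D3(BJ)/def2-SVP in the gas phase that comes to -21.1 kcal/mol. The first single point yields a reaction energy in electronic energy between the separate, relaxed molecules of the two sides at B3LYP/6-31G(d)//B3LYP-D3(BJ)/def2-SVP in the gas phase that comes to -13.0 kcal/mol. The second yields a reaction energy in electronic energy between the separate, relaxed molecules of the two sides at B3LYP-D3(BJ)/6-31G(d)//B3LYP-D3(BJ)/def2-SVP in the gas phase that comes to -22.1 kcal/mol.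

How far does each single point lie from the barrier at the level of the geometry? In electronic energy in the gas phase, the change from B3LYP-D3(BJ)/def2-SVP to B3LYP/6-31G(d)//B3LYP-D3(BJ)/def2-SVP raises the barrier, counted from the separated molecules, by 9.0 kcal/mol. Next, in electronic energy in the gas phase, the change from B3LYP-D3(BJ)/def2-SVP to B3LYP-D3(BJ)/6-31G(d)//B3LYP-D3(BJ)/def2-SVP moves the barrier, counted from the separated molecules, by 0.6 kcal/mol, which counts as about the same.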